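`[Pd:1]([CH2:5][CH2:6]c1c(cccc1)/N=N/C1CCCN2C=1CCCC2)([Br:4])<-[P:2](C(C)(C)C)(c1ccccc1-c1ccccc1)C(C)(C)C`

A: Pd1 holds P2, Br4 and C5 in this step: `[Pd:1]([CH2:5][CH2:6]c1c(cccc1)/N=N/C1CCCN2C=1CCCC2)([Br:4])<-[P:2](C(C)(C)C)(c1ccccc1-c1ccccc1)C(C)(C)C>>[PdH:1]<-1([Br:4])(<-[CH:6](=[CH2:5]1)c1ccccc1/N=N/C1CCCN2CCCCC=12)<-[P:2](c1ccccc1-c1ccccc1)(C(C)(C)C)C(C)(C)C`

B: The ligands on Pd1 at the start include a biphenylyl di-tert-butylphosphine and bromide. C5 leads on to C6, which bears H6 and a benzene ring; an azo group on the next ring carbon links that ring to a fused pair of rings with a nitrogen at the junction.

A: Where do the figures come from?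

B: The origin of both energies and geometries is OrbMol v2 (a neural network potential).

A: What happens at the metal?

B: What happens here is the loss of a beta hydrogen from a palladium alkyl to the metal.

A: Which bonds change?

B: By the drawing, Pd1-H6 forms, and C6-H6 breaks; C6 joins Pd1 as part of the bound alkene.

A: What do the marks on the ligands stand for?

B: An arrow shows a ligand atom that lends electrons to the metal, and arrows from neighbouring carbons stand together for one side-on hold.

A: Does Pd1 touch anything else at the start?

B: The drawing leaves it out, but at the start H6 and C6 are already held by Pd1, an agostic contact.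

A: Which atoms stand opposite each other around Pd1?

B: At the start C5 stands across Pd1 from P2, at the end the former H6 from Br4, and no rearranged form was computed.

A: How does the moving hydrogen travel?

B: Before the step C6-H6 is 1.24 Å, at the transition state 1.63 Å. Pd1-H6 moves from 1.54 Å at the transition state to 1.51 Å after the step.

A: And the carbons on the metal?

B: Pd1-C6 is 2.29 Å before the step and 2.27 Å at the saddle. Pd1-C5 stands at 2.14 Å at the saddle, against 2.02 Å before the step and 2.32 Å after the step.

A: What about the bond between those carbons?

B: C5-C6 is 1.47 Å before the step, 1.40 Å at the saddle and 1.36 Å after the step.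

A: How do the other ligands respond?

B: At the transition state Pd1-P2 is 2.35 Å; it is 2.41 Å before the step and 2.30 Å after the step. At the transition state Pd1-Br4 measures 2.55 Å; it is 2.49 Å before the step and 2.59 Å after the step.

A: And the angle at the metal?

B: At the transition state the angle C5-Pd1-Br4 comes to 87°; it is 88° before the step and 80° after the step.

A: Which level stands behind the energies?

B: OrbMol v2 imitates ωB97M-V/def2-TZVPD, and a small network taught at this level on similar steps corrected the electronic energies.

A: What do they give for this step?

B: Barriers count from the starting minimum, in gas-phase electronic energy. The step meets a 1.3 kcal/mol barrier.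

The barrier belongs to one initial conformer.

A: Where does the step end?

B: Counted from the start, the final form is 1.6 kcal/mol lower.

A: How far can we trust these figures?

B: In one direction, forward or back, the barrier is near the error of the method. Zero-point energy is not part of the electronic energies, while a hydrogen moves in this step.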